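`Cl[C:4]#[N+:8][O-:7].COC(=O)[C:1](C(F)(F)F)=[O:9]`

I have to make C4-O9 and O7-C1, in this reaction: `Cl[C:4]#[N+:8][O-:7].COC(=O)[C:1](C(F)(F)F)=[O:9]>>COC(=O)[C@:1]1(C(F)(F)F)[O:7][N:8]=[C:4](Cl)[O:9]1`. As drawn, from left to right, this step is a 1,3-dipolar cycloaddition of a nitrile oxide to a carbonyl group. Nothing has to break outright. C4-N8 goes from drawn triple to drawn double. O9-C1 drops to a single bond. C4 carries the chlorine. N8 links C4 and O7. C1 carries the trifluoromethyl group and the ester group. Closing both bonds gives a ring of five atoms: C1, O7, N8, C4 and O9. That settles the structures.

Now the energy. One saddle point lies between the two ends of this path. What do I call its barrier? Which kind of energy do I quote? From which zero do I count?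

I fix my convention: barriers are counted from the separated molecules; unless something else is named they are given in electronic energy, in the gas phase, at ωB97M-V/def2-TZVP//B3LYP-D3(BJ)/def2-SVP. The calculation gives a barrier in electronic energy above the separated molecules at ωB97M-V/def2-TZVP//B3LYP-D3(BJ)/def2-SVP in the gas phase that comes to 3.1 kcal/mol. That is my bare number. I move on to the vibrations. Zero-point energy is the vibrational energy that every molecule keeps even in its lowest vibrational state. With that term included, I write a barrier in electronic energy with zero-point energy above the separated molecules at ωB97M-V/def2-TZVP//B3LYP-D3(BJ)/def2-SVP in the gas phase that comes to 3.9 kcal/mol. Enthalpy is next, and I take a barrier in enthalpy above the separated molecules at ωB97M-V/def2-TZVP//B3LYP-D3(BJ)/def2-SVP in the gas phase that comes to 2.9 kcal/mol. Now free energy. I write a barrier in free energy (harmonic, 1 atm) above the separated molecules at ωB97M-V/def2-TZVP//B3LYP-D3(BJ)/def2-SVP in the gas phase that comes to 18.1 kcal/mol. I keep the same standard state and turn to the low modes. Here I get a barrier in free energy (low modes after Grimme, 1 atm) above the separated molecules at ωB97M-V/def2-TZVP//B3LYP-D3(BJ)/def2-SVP in the gas phase that comes to 17.2 kcal/mol. Then the standard state. The harmonic treatment gives a barrier in free energy (harmonic, 1 M) above the separated molecules at ωB97M-V/def2-TZVP//B3LYP-D3(BJ)/def2-SVP in the gas phase that comes to 16.2 kcal/mol. The Grimme treatment gives a barrier in free energy (low modes after Grimme, 1 M) above the separated molecules at ωB97M-V/def2-TZVP//B3LYP-D3(BJ)/def2-SVP in the gas phase that comes to 15.3 kcal/mol. That closes the kinds of energy.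

Now the zero. Two partners can start apart, or from the complex they form. From that complex, the electronic count comes out as a barrier in electronic energy above the complex of the two partners at ωB97M-V/def2-TZVP//B3LYP-D3(BJ)/def2-SVP in the gas phase that comes to 10.6 kcal/mol. The same complex as zero carries a barrier in free energy (harmonic, 1 atm) above the complex of the two partners at ωB97M-V/def2-TZVP//B3LYP-D3(BJ)/def2-SVP in the gas phase that comes to 12.8 kcal/mol. How far apart do the two zeros lie? Counted from the complex of the two partners the barrier in electronic energy at B3LYP-D3(BJ)/def2-SVP in the gas phase is 9.4 kcal/mol higher than counted from the separated molecules. One caution: in a basis of this size each partner borrows the other's basis functions once the two are close, which lowers the complex and the transition state by a few kcal/mol against the separated molecules (basis-set superposition).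

That leaves where the step leads. The path has a -32.7 kcal/mol reaction energy in electronic energy between the minima at the two ends of the path at B3LYP-D3(BJ)/def2-SVP in the gas phase. It has a -42.6 kcal/mol reaction energy in electronic energy between the minima at the two ends of the path at ωB97M-V/def2-TZVP//B3LYP-D3(BJ)/def2-SVP in the gas phase.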